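`C[C:8]#[N+:5][O-:9].N#CC/[N:7]=[CH:3]/c1ccccc1>>C[C:8]1=[N:5][O:9][C@@H:3](c2ccccc2)[N:7]1CC#N`

`FC(F)(F)[C:8]#[N+:5][O-:9].N#CC/[N:7]=[CH:3]/c1ccccc1>>N#CC[N:7]1[C:8](C(F)(F)F)=[N:5][O:9][C@@H:3]1c1ccccc1`

The pair shown is made of two reactions of a single class: each time, from left to right as drawn, a 1,3-dipolar cycloaddition of a nitrile oxide to an imine.

One group is changed between the two reactions: the methyl member has a methyl group on C8 of the nitrile oxide, and the trifluoromethyl member has a trifluoromethyl group on that carbon. The left-hand side of each reaction holds two separate molecules. One is the nitrile oxide, the chain C8, N5, O9, with a triple bond between C8 and N5, a positive charge on N5 and a negative charge on O9. The other is the imine, shared by both members: C3 carries a phenyl ring and is double-bonded to N7, and N7 carries a methylene group that ends in a cyano group. The right-hand side of each reaction holds one uncharged molecule with a ring of five atoms: C8, N5, O9, C3 and N7. Two bonds are new on that side: C8-N7 forms and O9-C3 forms. No bond is gone outright. C8-N5 is drawn triple on the left-hand side and double on the right-hand side. N7-C3 drops to a single bond. The changed group sits directly on C8, an atom whose bonds change, and it is on C8 on both sides of the reaction. On the right-hand side, C8 is a ring carbon bonded to N5 and N7.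

Structures are not part of the comparison: reactants and products are the gas-phase ones in both media; only the medium changes; the reaction energies stay electronic and at B3LYP-D3(BJ)/def2-SVP; a reaction energy is, for both members, the difference between the separate, relaxed molecules of the two sides, left-hand side subtracted from right-hand side; a difference of 1.0 kcal/mol or less is too close to call; above that, the lower reaction energy is the more negative or less positive one.

Taken in the gas phase, the reaction energy is -36.5 kcal/mol in the methyl member's case and -39.3 kcal/mol in the trifluoromethyl member's; the difference comes to 2.8 kcal/mol, and the lower value belongs to the trifluoromethyl member.

For the reaction energy in a conductor-like polarizable continuum model of acetonitrile the calculation returns -36.1 kcal/mol for the methyl member and -40.0 kcal/mol for the trifluoromethyl member; the difference comes to 3.9 kcal/mol, and the lower value belongs to the trifluoromethyl member.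

Run the trifluoromethyl member's reaction forwards and the methyl member's backwards, on paper: the energy of that exchange is the trifluoromethyl member's reaction energy less the methyl member's.

On going from the gas phase to the conductor-like model of acetonitrile the reaction energy of the methyl member shifts by +0.4 kcal/mol, the one of the trifluoromethyl member by -0.7 kcal/mol: the difference goes from -2.8 kcal/mol to -3.9 kcal/mol, a change of 1.1 kcal/mol.

For 81 counted pairs from 67 reactions of the class, a reaction energy shifts by 0.7 kcal/mol in the median, a difference by 0.7 kcal/mol (sizes only); eight in ten differences change by 1.4 kcal/mol at most; of 67 pairs with a lower member in the gas phase, that member is still the lower in the conductor-like model of acetonitrile in 66, the other one in none, and the call is too close in 1; this pair is one of the pairs counted for the class.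

If a pair is a new one of this class, estimate the difference in the conductor-like model of acetonitrile by the one in the gas phase; eight times out of ten the two lie within 1.4 kcal/mol; the ranking is kept in 66 of 67 ranked pairs; for a single reaction energy the median shift, 0.7 kcal/mol, is not above the 0.7 kcal/mol by which a difference changes; agreement between the two settings is counted; the accuracy of the continuum model is a separate matter.

Carried over unchanged, this pair's difference would be off by 1.1 kcal/mol, within the 1.4 kcal/mol allowed; the ranking is the same both times: the trifluoromethyl member lies lower in the gas phase and in the conductor-like model of acetonitrile.

How often such an estimate holds was counted on some computed cases of the class; for further cases it may hold less often.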